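`COC(=O)c1ccc[c:5]([O:4]/[C:7](C)=[N:9]/C)c1>>COC(=O)c1ccc[c:5]([N:9](C)[C:7](C)=[O:4])c1`

`C/[N:9]=[C:7](\C)[O:4][c:5]1cccc(C(F)F)c1>>C[N:9]([C:7](C)=[O:4])[c:5]1cccc(C(F)F)c1`

As drawn, from left to right, either reaction is a Chapman rearrangement.

The single change between the two structures is one substituent on the benzene ring: a methoxycarbonyl group in the methoxycarbonyl member, a difluoromethyl group in the difluoromethyl member. The methoxycarbonyl group is joined to the ring through its carbonyl carbon, which also bears the carbonyl oxygen and a methoxy oxygen with its methyl group; the difluoromethyl group is joined through a carbon that bears two fluorines and one hydrogen. In both members this substituent stands meta to C5, the ring carbon that carries the reacting oxygen. One ring carbon lies between the two positions. The group sits on no atom that gains or loses a bond and on no neighbour of such an atom. Each reactant is an aryl imidate. O4 links C5 to C7; C7 also bears a methyl group and is doubly bonded to N9, which bears a methyl group of its own. In both reactions the new bond C5-N9 forms and C5-O4 breaks. O4-C7 rises to a double bond. C7-N9 drops to a single bond. Each product is a tertiary amide: N9 carries the ring through C5, its methyl group and C7, and C7 carries a methyl group and the carbonyl oxygen O4.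

The energies at both levels rest on the geometries optimised at B3LYP-D3(BJ)/def2-SVP; a barrier means, for both members, the height above the reactant at its lowest located minimum; the kind of energy and the medium stay the same throughout: electronic energy, in the gas phase; two barriers that lie 1.0 kcal/mol or less apart count as too close to call. At M06-2X/def2-TZVP the barrier is 43.1 kcal/mol for the methoxycarbonyl member and 41.5 kcal/mol for the difluoromethyl member: the two lie 1.6 kcal/mol apart, and the difluoromethyl member has the lower barrier. For the methoxycarbonyl member the barrier at ωB97M-V/def2-TZVP is 40.4 kcal/mol, for the difluoromethyl member it is 38.2 kcal/mol; the gap is 2.2 kcal/mol, and the lower barrier is the difluoromethyl member's. The change from M06-2X/def2-TZVP to ωB97M-V/def2-TZVP moves the methoxycarbonyl member's barrier by -2.7 kcal/mol and the difluoromethyl member's by -3.3 kcal/mol; with its sign, as the difluoromethyl member's barrier less the methoxycarbonyl member's, the gap reads -1.6 kcal/mol and then -2.2 kcal/mol: a move of 0.6 kcal/mol. Taking the counted pairs of the class together, 178 pairs of 132 reactions, a barrier's move has a median size of 3.0 kcal/mol, a gap's move one of 0.3 kcal/mol, and eight of ten gaps move by no more than 0.5 kcal/mol; counted over the 97 pairs whose gap is called at M06-2X/def2-TZVP: the same order at ωB97M-V/def2-TZVP in 88, the other order in none, too close to call in 9; this pair is one of those counted. When a further pair of the class is taken up, what the gap is at M06-2X/def2-TZVP serves as the estimate at ωB97M-V/def2-TZVP, and eight of ten stay within 0.5 kcal/mol of that; a single barrier is another matter: its median move, 3.0 kcal/mol, is at least twice the gap's, 0.3 kcal/mol; none of these numbers says how accurate either level is. For this pair the gap's move is 0.6 kcal/mol: beyond the 0.5 kcal/mol that covers eight cases of ten; the order of the two holds, with the difluoromethyl member the lower at M06-2X/def2-TZVP as at ωB97M-V/def2-TZVP.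

How often such an estimate holds was counted on some computed cases of the class; for further cases it may hold less often.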